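In `Cc1cc(F)c(-c2ncc[nH]2)[c:7]c1N(C[CH:6]=[CH2:4])C(=O)c1ccc(OCc2ccccn2)cc1>>Cc1cc(F)c(-c2ncc[nH]2)[c:7]2c1N(C(=O)c1ccc(OCc3ccccn3)cc1)C[CH:6][CH2:4]2`, C7 is a ring carbon of the arene that carries no hydrogen and has an open valence. One ring neighbour of C7 bears the imidazole ring, and the other bears the amide nitrogen. That nitrogen holds a benzoyl group, with a pyridylmethoxy group para to its carbonyl, and an allyl group whose inner alkene carbon is C6 and whose terminal methylene carbon is C4. The fluorine sits on the ring carbon next to the one bearing the imidazole ring, and the methyl group sits on the ring carbon next to the one bearing the nitrogen.

The change drawn is an attack of an aryl radical on an allyl group that closes a six-membered ring.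

Which bonds have to change? As drawn, C4-C7 forms and C4-C6 becomes single. In the product, C6 carries the open valence.

How far apart are C4 and C7 at the saddle point, and how long is C4-C6 in that structure? The computed structure shows C4-C7 of length 2.35 Å in the transition state, beside C4-C6 at 1.34 Å at the saddle.

What do the two neighbouring structures look like? They show C4-C6 at 1.32 Å at the path's reactant end and a C4-C6 distance of 1.49 Å at the path's end. The new bond shows C4-C7 at 1.51 Å at the end of the path.

How high is the climb to this transition state, and where does the step finish?

Behind both energies and geometries stands OrbMol v2, which is a neural network potential.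

For the energies, the scale is gas-phase free energy (1 atm, 298 K, low modes after Grimme), from the minimum at the start of the path.

The calculation returns a 6.0 kcal/mol barrier. The barrier is that of a single starting conformer.

The step closes with a reaction energy that comes to -37.7 kcal/mol from the first minimum to the last. The potential mimics ωB97M-V/def2-TZVPD.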